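What did the forecaster have to go on? It could see the drawn structures and the list of bonds that change, and it saw no number from any calculation. The reaction as drawn is `c1c(ccc(OCc2c(-c3nnc(Cc4cccn[c:3]4[Cl:1])o3)cccc2)c1)Cl.c1[c:6](cccc1)[O-:2]>>c1cc(ccc1Cl)OCc1ccccc1-c1nnc(o1)Cc1cccn[c:3]1[O:2][c:6]1ccccc1.[Cl-:1]`. The step is an attack by an anionic nucleophile at a halogen-bearing aromatic carbon. Anyone can read a few things off this drawing. The substrate carries a six-membered ring with one nitrogen. In that ring, C3 bears Cl1 and stands beside the nitrogen. The negative charge of the phenoxide sits on O2, which is bonded to C6. The C3-O2 bond forms and the C3-Cl1 bond breaks. The drawing is silent on the rest. Three things have to be known: how high the barrier is, and how long each of the two changing bonds is at the transition state.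

The forecaster thought the ring only modestly activated, with the ring nitrogen as its one activating feature. It judged the phenoxide a delocalised and rather weak nucleophile. The transition state should therefore be late with respect to the carbon-oxygen bond. The forecaster expected that bond to be substantially formed there, though short of a finished ether bond. It expected the carbon-chlorine bond to be moderately stretched, since chloride would depart as charge moved from the ring onto it. For the barrier, the forecaster expected the phenoxide to be well bound to the substrate in the gas phase. It reasoned that this binding would have to be given up at the transition state, and that the concentrated charge would have to spread out. From this the forecaster inferred a figure for the barrier.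

Before any figure can be judged, its origin has to be clear. The source of both energies and geometries is the neural network potential OrbMol v2. In what follows, the measure is gas-phase electronic energy, from the two partners' complex.

What is the energy balance of the step? The calculation yields a reaction energy of -13.2 kcal/mol between the path's two minima, where the products remain together as one complex. And how high is the climb to the transition state? It comes out as a barrier of 26.3 kcal/mol. The blind forecast of 23.0 kcal/mol for the barrier lies 3.3 kcal/mol under the calculated value. The barrier counts from one arrangement and conformer of the partners, and a lower one may exist.

The bonds come next, and they need a measure: GFN2-xTB provided the Wiberg bond orders and the charges. The computed saddle point has a C3-O2 bond order of 0.52 in the transition structure, beside a C3-Cl1 bond order of 0.84 and a C6-O2 bond order of 1.16. Where does the charge sit in that structure? The phenoxide has given up electron density at the saddle point, and the substrate has taken up electron density at the saddle point.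

Only the two lengths remain to be checked. For the bond that forms, the computed structures give a C3-O2 separation of 1.37 Å at the path's product end, and a C3-O2 distance of 1.75 Å in the transition structure. The forecast of 1.85 Å for C3-O2 is 0.10 Å longer than the calculated value. What of the bond that breaks? Here the computed structures give C3-Cl1 at 1.76 Å at the path's reactant end, and a C3-Cl1 distance of 1.83 Å at the saddle point. The guess of 2.10 Å for C3-Cl1 is 0.27 Å longer than the calculated value. The potential stands in for ωB97M-V with def2-TZVPD. To match DFT on steps of this kind, the energy of the saddle point was lowered by three tenths of a kcal/mol.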